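`FC(F)(F)[C:8]#[N+:2][O-:1].COC(=O)[C:4](SC)=[CH2:9]`

Bonds to make: C8-C4 forms and O1-C9 forms, and no bond breaks outright. In the same step C8-N2 drops from a triple to a double bond and C4-C9 drops to a single bond. The whole reaction as drawn, labels on: `FC(F)(F)[C:8]#[N+:2][O-:1].COC(=O)[C:4](SC)=[CH2:9]>>COC(=O)[C@@:4]1(SC)[C:8](C(F)(F)F)=[N:2][O:1][CH2:9]1`.

Molecule one, `[O-:1][N+:2]#[C:8]C(F)(F)F`, is trifluoroacetonitrile oxide. Its reacting part is the chain C8, N2, O1, with a trifluoromethyl group on C8 as the only substituent. N2 carries a formal plus charge and O1 a formal minus charge. O1 is the end of the chain and has no substituent.

Molecule two, `[CH2:9]=[C:4](SC)C(=O)OC`, is a methyl acrylate with a methylthio group on the carbon that bears the ester. Its double bond joins C4 to C9. C9 is a plain methylene end with two hydrogens. C4 carries both groups: the methyl ester through its carbonyl carbon, and the methylthio group through sulfur. So the substituents of this molecule all sit on one alkene carbon, and the other has hydrogens alone.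

At the transition state the reacting atoms form a ring of five atoms, and the ester carbonyl group is s-cis to the C4-C9 double bond.

The product is `COC(=O)[C@:4]1(SC)[CH2:9][O:1][N:2]=[C:8]1C(F)(F)F`, an isoxazoline. Walking round its ring: O1, N2, C8, C4, C9, and back to O1, which makes five ring atoms. The formal charges of molecule one are gone, and N2 and O1 are neutral ring atoms joined to each other. The trifluoromethyl group stays on C8, which is now a ring carbon next to N2. The ester and the methylthio group both end up on C4, right beside C8. C4 has four different neighbours and is the one stereocentre, drawn as a single enantiomer. C9 is the ring methylene, sitting between C4 and O1 and still holding its two hydrogens.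

A card of this reaction's class is counted over 48 reactions that we have computed ourselves, each with a path that joins its two ends; each is, as drawn, a 1,3-dipolar cycloaddition of a nitrile oxide to an alkene; all of them are computed here along the path that bonds the substituted carbon of the alkene to the carbon end of the dipole, pair a nitrile oxide with a 1,1-disubstituted alkene, and vary in the group on the nitrile oxide's carbon and in the group on the acrylate carbon that bears the ester. The level is ωB97M-V/def2-TZVP//B3LYP-D3(BJ)/def2-SVP in the gas phase, the energies are electronic, and a barrier counts from the separated molecules. Eight of ten barriers of the card lie between 9.2 kcal/mol and 14.7 kcal/mol; the median is 11.9 kcal/mol. Tried on its own members, each left out in turn, the median of the others misses the calculated barrier by 1.8 kcal/mol on the mean; 58% of these estimates lie within two kcal/mol. This reaction's own estimate, made without it, is 11.8 kcal/mol. Computed for this reaction itself, the barrier is 14.0 kcal/mol. This barrier lies inside the span in which eight of ten of the card's barriers lie. The estimate is 2.2 kcal/mol too low; this miss is about as large as the card's mean error, 1.8 kcal/mol. At the saddle point, for C8-C4 eight of ten of the card's reactions have 2.20 Å to 2.29 Å, the card estimates 2.24 Å, and the calculation gives 2.24 Å; for O1-C9 eight of ten of the card's reactions have 2.11 Å to 2.25 Å, the card estimates 2.20 Å, and the calculation gives 2.22 Å. Judged by how far the bond changes have come, the transition state is early.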